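Let us put the step on the board, `CO[C@@H]1[C@@H](C#N)[C@@H:5]2[CH:4]=[CH:2][C@H:6]1[N:7]=[N:3]2>>CO[C@@H]1[C@@H](C#N)[CH:5]=[CH:4][CH:2]=[CH:6]1.[N:7]#[N:3]`, and start with the bonds. C6-N7 and N3-C5 have to break, and no new connection between two atoms has to be made. Reading the two sides against each other, C4-C2 drops to a single bond. C6-C2 rises to a double bond, C5-C4 rises to a double bond, and N7-N3 rises to a triple bond. The carbon bearing the methoxy group is bonded to C6, and the carbon bearing the cyano group is bonded to C5; both keep their groups on the two sides of the arrow.

As drawn, from left to right, this step is a retro-Diels-Alder loss of dinitrogen from the bridged adduct of an azine and an alkene or allene.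

The saddle point and the minima on both sides were optimised at B3LYP-D3(BJ)/def2-SVP, and every other level is a single point on those geometries. How high is the saddle point above `CO[C@@H]1[C@@H](C#N)[C@@H]2C=C[C@H]1N=N2`? How much energy separates the two sides of the arrow? And how far do these numbers differ from level to level?

The setting, unless another is named: electronic energy, B3LYP-D3(BJ)/def2-SVP, the gas phase, with a barrier measured from the reactant at its lowest located minimum. We begin at the geometry's own level, where the calculation finds a 6.6 kcal/mol barrier in electronic energy above the reactant at its lowest located minimum at B3LYP-D3(BJ)/def2-SVP in the gas phase. For the two sides of the arrow, we write down a reaction energy of -34.7 kcal/mol in electronic energy between the separate, relaxed molecules of the two sides at B3LYP-D3(BJ)/def2-SVP in the gas phase.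

The next level on our list keeps the basis set of the first and changes its density functional. For the saddle point, we now have a 10.2 kcal/mol barrier in electronic energy above the reactant at its lowest located minimum at PBE0-D3(BJ)/def2-SVP//B3LYP-D3(BJ)/def2-SVP in the gas phase. Across the arrow, this single point gives a reaction energy of -26.4 kcal/mol in electronic energy between the separate, relaxed molecules of the two sides at PBE0-D3(BJ)/def2-SVP//B3LYP-D3(BJ)/def2-SVP in the gas phase. Going from B3LYP-D3(BJ)/def2-SVP to PBE0-D3(BJ)/def2-SVP//B3LYP-D3(BJ)/def2-SVP, in electronic energy in the gas phase, raises the barrier, counted from the reactant at its lowest located minimum, by 3.6 kcal/mol.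

The last level on our list changes both the density functional and the basis set. Its entry for the saddle point is a 9.9 kcal/mol barrier in electronic energy above the reactant at its lowest located minimum at ωB97M-V/def2-TZVP//B3LYP-D3(BJ)/def2-SVP in the gas phase. Beside it, for the two sides of the arrow, we write a reaction energy of -38.1 kcal/mol in electronic energy between the separate, relaxed molecules of the two sides at ωB97M-V/def2-TZVP//B3LYP-D3(BJ)/def2-SVP in the gas phase. Going from B3LYP-D3(BJ)/def2-SVP to ωB97M-V/def2-TZVP//B3LYP-D3(BJ)/def2-SVP, in electronic energy in the gas phase, raises the barrier, counted from the reactant at its lowest located minimum, by 3.3 kcal/mol.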